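Which bonds change in the step `COC(OC)[C@@H:8]1[CH:7]=[CH:2][C:4]1=O>>COC(OC)/[CH:8]=[CH:7]/[CH:2]=[C:4]=O`, how far has each come at the transition state, and how high is the barrier?

The bond to break is C4-C8, and the drawing shows no new bond between atoms that start apart. In the same step, C4-C2 rises to a double bond, C7-C8 rises to a double bond, and C2-C7 drops to a single bond. The reactant holds a four-membered ring with a carbonyl group and a ring double bond; the product is an open chain. C4 carries the carbonyl oxygen, C8 carries the dimethoxymethyl group and one hydrogen, and C7 and C2 carry one hydrogen each. The bond that breaks joins the carbonyl carbon to the substituted ring carbon. The step drawn here, read from left to right, is an electrocyclic ring opening of a cyclobutenone to a vinylketene.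

Four questions remain open. How long is C4-C8 at the saddle point? How far have the bonds moved there? Does charge shift between C4 and C8? How high is the climb?

By bond order is meant the Wiberg bond order in the IAO basis, by charge the IAO charge, at B3LYP-D3(BJ)/def2-SVP. The stretch of the breaking bond runs from C4-C8 at 1.58 Å at the reactant end of the path to C4-C8 at 2.11 Å at the transition state. The calculation finds a C4-C8 bond order of 0.43, and C4-C8 has made 56% of its change in bond order. The ring bonds beside it stand at a C4-C2 bond order of 1.33, a C7-C8 bond order of 1.32 and a C2-C7 bond order of 1.45.

Where does this place the saddle point between reactant and product? The transition state is central, and along the path the bonds change in one stage.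

Now the charges on the two atoms of the breaking bond. The calculation has C4 with a charge of 0.38 e at the reactant end of the path and C8 with a charge of -0.19 e. The saddle point then has C4 with a charge of 0.39 e at the transition state and C8 with a charge of -0.25 e.

What remains is the energy. Here the level is ωB97X-D/def2-TZVP//B3LYP-D3(BJ)/def2-SVP in the gas phase, energies are told in enthalpy and a barrier is measured from the minimum at the reactant end of the path, save where something else is named. The climb comes out as a barrier of 24.9 kcal/mol at ωB97X-D/def2-TZVP//B3LYP-D3(BJ)/def2-SVP in the gas phase, in enthalpy, above the minimum at the reactant end of the path. Where does the step end? It closes with a -3.3 kcal/mol reaction energy at ωB97X-D/def2-TZVP//B3LYP-D3(BJ)/def2-SVP in the gas phase, in enthalpy, between the minima at the two ends of the path.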